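`COC(OC)[S@@+:5]([CH2-:4])[C:2](C)(C)[CH3:8]`

All five members of this series share one sulfur centre. As drawn, S5 carries the formal positive charge and three groups: a methylene end, C4, with a formal negative charge; a tert-butyl group, bound through its quaternary carbon C2; and the group that varies. C8 is one of the three methyl carbons on C2, and H8 is one of the hydrogens on C8. The reaction of the dimethoxymethyl member shows what happens to these atoms: `COC(OC)[S@@+:5]([CH2-:4])[C:2](C)(C)[CH3:8]>>COC(OC)[S:5][CH3:4].C[C:2](C)=[CH2:8]`.

Three bonds are drawn as forming or breaking. H8-C4 forms, H8-C8 breaks and C2-S5 breaks. C8-C2 rises to a double bond. The methylene end becomes a methyl group on sulfur, sulfur ends as a neutral sulfide, and the tert-butyl group leaves as the alkene `C=C(C)C`, common to all five members.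

The varying group stands on S5 itself and touches neither C2, C8 nor H8. In the dimethoxymethyl member, `[CH2-:4][S@+:5](C(OC)OC)[C:2](C)(C)[CH3:8]`, S5 is bound to a saturated carbon that carries two methoxy groups and one hydrogen. The other four members carry a ring bound to S5 through a ring carbon. Two of these are all-carbon rings with substituents: the 3,5-difluorophenyl member, `[CH2-:4][S@+:5](c1cc(F)cc(F)c1)[C:2](C)(C)[CH3:8]`, has two fluorines meta to S5, and the 4-nitrophenyl member, `[CH2-][S@+](c1ccc([N+](=O)[O-])cc1)C(C)(C)C`, has a nitro group para to it. Two hold a heteroatom in the ring itself: the 4-pyridyl member, `[CH2-][S@@+](c1ccncc1)C(C)(C)C`, has nitrogen para to the point of attachment, and the 2-furyl member, `[CH2-][S@+](c1ccco1)C(C)(C)C`, has oxygen right beside it. As drawn, the series falls into one open-chain group and four rings, with substituents in two cases and a heteroatom in two.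

From these drawings a blind forecast would have to reason about how each group acts on sulfur. The forecaster reasoned that the group on S5 would matter chiefly through how well sulfur could accept the electron pair of the departing C2-S5 bond. Groups that drain charge from sulfur should lower the barrier, and saturated groups should raise it. The forecaster judged that the 4-nitrophenyl group would be the strongest acceptor and would give the lowest barrier. The 4-pyridyl ring should come next, a bit weaker through its ring nitrogen. The forecaster expected that the two fluorines would act only by induction and that the 3,5-difluorophenyl member would sit third. The forecaster thought that the 2-furyl ring would help less and would come fourth. The forecaster argued that the saturated dimethoxymethyl group would offer sulfur no delocalization and that this member would have the highest barrier.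

For the energies that come next, the level is ωB97M-V/def2-TZVP//B3LYP-D3(BJ)/def2-SVP in the gas phase, the energies are given in electronic energy and a barrier is counted from the reactant at its lowest located minimum, unless something else is named.

Now the barriers. The blind forecast that the barriers would rise in the order the 4-nitrophenyl member, the 4-pyridyl member, the 3,5-difluorophenyl member, the 2-furyl member and the dimethoxymethyl member stays open: the calculation does not settle it: in rising order of the barrier in electronic energy above the reactant at its lowest located minimum at ωB97M-V/def2-TZVP//B3LYP-D3(BJ)/def2-SVP in the gas phase: the 2-furyl member, 19.0 kcal/mol, and the dimethoxymethyl member, 19.3 kcal/mol, and the 3,5-difluorophenyl member, 19.4 kcal/mol, and the 4-pyridyl member, 19.6 kcal/mol, and the 4-nitrophenyl member, 20.0 kcal/mol, about the same. The five values span a range of 1.0 kcal/mol between the lowest and the highest value of the barrier in electronic energy above the reactant at its lowest located minimum at ωB97M-V/def2-TZVP//B3LYP-D3(BJ)/def2-SVP in the gas phase in the series.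

Which other quantity changes from member to member along with the barrier? This discussion takes one quantity at a time, beginning with the reaction energy.

The calculation gives a reaction energy for the dimethoxymethyl member of -32.4 kcal/mol in electronic energy between the separate, relaxed molecules of the two sides at ωB97M-V/def2-TZVP//B3LYP-D3(BJ)/def2-SVP in the gas phase. Beside it stands a reaction energy for the 3,5-difluorophenyl member of -30.8 kcal/mol in electronic energy between the separate, relaxed molecules of the two sides at ωB97M-V/def2-TZVP//B3LYP-D3(BJ)/def2-SVP in the gas phase. Next comes a reaction energy for the 4-pyridyl member of -31.8 kcal/mol in electronic energy between the separate, relaxed molecules of the two sides at ωB97M-V/def2-TZVP//B3LYP-D3(BJ)/def2-SVP in the gas phase. There is also a reaction energy for the 2-furyl member of -31.4 kcal/mol in electronic energy between the separate, relaxed molecules of the two sides at ωB97M-V/def2-TZVP//B3LYP-D3(BJ)/def2-SVP in the gas phase. The set is completed by a reaction energy for the 4-nitrophenyl member of -31.4 kcal/mol in electronic energy between the separate, relaxed molecules of the two sides at ωB97M-V/def2-TZVP//B3LYP-D3(BJ)/def2-SVP in the gas phase.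

How far have the bonds come at the saddle point? The question needs a definition. By bond order is meant the Wiberg bond order in the IAO basis, at B3LYP-D3(BJ)/def2-SVP. As for the position on the path, the transition state is early in all five members.

How evenly the three bonds change is the next quantity. In rising order of the synchronicity at the transition state: the 4-nitrophenyl member, 0.66, and the 4-pyridyl member, 0.67, and the 3,5-difluorophenyl member, 0.68, about the same; the 2-furyl member, 0.75, and the dimethoxymethyl member, 0.79, about the same.

The bonds can also be followed one at a time within a member. H8-C4 stands at 24% of its change in bond order at the transition state of the dimethoxymethyl member, and H8-C8 stands at 26% of its change in bond order. C2-S5 stands at 45% of its change in bond order, and at the transition state of the dimethoxymethyl member, C2-S5 is further along than H8-C8. In the same structure, at the transition state of the dimethoxymethyl member, H8-C8 and H8-C4 are about equally far along.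

Turning to the 4-nitrophenyl member, H8-C4 stands at 22% of its change in bond order at the transition state of the 4-nitrophenyl member, and H8-C8 stands at 23% of its change in bond order. C2-S5 stands at 57% of its change in bond order, and at the transition state of the 4-nitrophenyl member, C2-S5 is further along than H8-C8.

For C2-S5 in the other three members, C2-S5 stands at 52% of its change in bond order at the transition state of the 3,5-difluorophenyl member, C2-S5 stands at 56% of its change in bond order at the transition state of the 4-pyridyl member, and C2-S5 stands at 49% of its change in bond order at the transition state of the 2-furyl member.

Over all three bonds at once, the figures are these in sentence form. On average the three forming and breaking bonds stand at 32% of their change in bond order at the transition state of the dimethoxymethyl member, on average the three forming and breaking bonds stand at 32% of their change in bond order at the transition state of the 3,5-difluorophenyl member, and on average the three forming and breaking bonds stand at 32% of their change in bond order at the transition state of the 2-furyl member. On average the three forming and breaking bonds stand at 34% of their change in bond order at the transition state of the 4-pyridyl member, and on average the three forming and breaking bonds stand at 34% of their change in bond order at the transition state of the 4-nitrophenyl member.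

A length adds to this description of the saddle point. The optimised structures have H8-C8 at 1.20 Å at the transition state of the dimethoxymethyl member and H8-C8 at 1.18 Å at the transition state of the 3,5-difluorophenyl member. Alongside these stand H8-C8 at 1.19 Å at the transition state of the 4-pyridyl member, H8-C8 at 1.20 Å at the transition state of the 2-furyl member and H8-C8 at 1.19 Å at the transition state of the 4-nitrophenyl member.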